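An ethynyl group sits directly on a reacting atom in `C#C[C@H:2]1[CH:9]=[CH:7][CH2:3]1>>C#C/[CH:2]=[CH:9]\[CH:7]=[CH2:3]`: it stands on C2, a ring carbon that also bears one hydrogen and is drawn as a stereocentre. As drawn, from left to right, this step is an electrocyclic ring opening of a cyclobutene. The reactant has a four-membered ring, and all four ring carbons are reacting atoms. Going round from the substituted carbon, C2 is joined to C9, C9 is joined to C7 by the one double bond of the ring, C7 is joined to C3, and C3 is joined back to C2. C9 and C7 each carry one hydrogen. C3 is a methylene carbon with two hydrogens and carries no substituent. The ethynyl group therefore has the alkene carbon C9 on one side of its ring carbon and the methylene carbon C3 on the other. The bond that goes joins the two saturated ring carbons. C2-C3 breaks, and the ring opens there. No atom gains a new neighbour: the other three changes are changes of bond order between atoms already joined. C2-C9 rises to a double bond. C7-C3 rises to a double bond. C9-C7 drops to a single bond. The ethynyl group stands apart from these changes and keeps its triple bond. The product `C#C/[CH:2]=[CH:9]\[CH:7]=[CH2:3]` is an open chain of six carbons with a new diene spanning C2 to C3. C2 now bears the ethynyl group and one hydrogen on a double bond, C3 is a terminal methylene, and the structure as drawn places the ethynyl group and the C7 side of the chain cis across the new double bond at C2. B3LYP-D3(BJ)/def2-SVP for energies, geometries and harmonic frequencies alike, an ideal gas at 298.15 K and 1 atm; in this class one molecule passes through the saddle point, and barriers count from the reactant at its lowest located minimum. A Gibbs free energy of activation adds to the electronic barrier the changes in zero-point energy, thermal enthalpy and, times minus the temperature, entropy. In electronic energy 35.3 kcal/mol, in free energy 33.4 kcal/mol: this reaction's correction comes to -1.9 kcal/mol. 208 reactions of the class are counted: their median correction is -1.8 kcal/mol, and four of five run from -2.5 kcal/mol to -1.3 kcal/mol; here it lies inside that range. For a further reaction of the class: its electronic barrier less 1.8 kcal/mol, margin 0.7 kcal/mol: enough in at least four of five counted reactions. For this reaction the median correction gives 33.5 kcal/mol, the computed barrier 33.4 kcal/mol: a gap of 0.1 kcal/mol, inside the margin.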